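Which bonds change in the step `COC(=O)[C:8]1=[C:11](OC(C)=O)[C@H:7]2[CH:3]=[CH:9][C@@H:1]1[CH2:2][CH2:5]2>>COC(=O)[c:8]1[c:11](OC(C)=O)[cH:7][cH:3][cH:9][cH:1]1.[CH2:2]=[CH2:5]`, and which molecules stand on its two sides?

The step drawn here, read from left to right, is a retro-Diels-Alder loss of an alkene from a bicyclooctadiene to an arene.

C7-C5 and C1-C2 are the two bonds that break, and no bond forms between atoms that are apart in the reactant. The reactant is a single bicyclic molecule with two bridgehead carbons, C7 and C1, each bearing one hydrogen and each drawn as a stereocentre. Three two-carbon bridges join these bridgeheads: C11 and C8, with C11 on C7 and C8 on C1; C3 and C9, with C3 on C7 and C9 on C1; and C5 and C2, with C5 on C7 and C2 on C1. C11-C8 and C9-C3 are drawn double, and C2-C5 is drawn single, with two hydrogens on each of its carbons. C8 bears a methyl ester group, joined through its carbonyl carbon, and C11 bears an acetoxy group, joined through oxygen. The product side holds two molecules. One is ethene, made up of C2 and C5, and C2-C5 rises to a double bond. The other is the arene, a six-membered ring of the remaining labelled carbons, with its ester and acetoxy groups on neighbouring ring atoms. C7-C11, C7-C3, C8-C1 and C1-C9, drawn single in the reactant, gain double-bond character in that ring, where C11-C8 and C9-C3 are ring bonds of the arene.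

Reaction energies are differences between the separate, relaxed molecules of the two sides; all energies are electronic energies in the gas phase; both levels are run on one set of geometries, from B3LYP-D3(BJ)/def2-SVP.

This step's reaction energy is 1.9 kcal/mol at B3LYP-D3(BJ)/def2-SVP and -4.7 kcal/mol at B3LYP-D3(BJ)/def2-TZVP; the shift is -6.6 kcal/mol; the two levels give the reaction energy opposite signs.

Within the class, over 149 counted steps, the shift has a median of -6.1 kcal/mol, eight of ten from -6.6 kcal/mol to -5.8 kcal/mol; this step, one of those counted, lies at the lower end of that span.

As to a further step of the class, its reaction energy at B3LYP-D3(BJ)/def2-SVP less 6.1 kcal/mol stands for the one at B3LYP-D3(BJ)/def2-TZVP, allowing 0.5 kcal/mol, that span's farthest reach from its median; what the margin covers is the shift's spread among the counted steps, not the error of either level.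

For this step the rule yields 1.9 kcal/mol less 6.1 kcal/mol, that is -4.2 kcal/mol, against -4.7 kcal/mol at B3LYP-D3(BJ)/def2-TZVP; the difference, 0.5 kcal/mol, is inside the margin. This step's reaction energy is better taken from ωB97M-V/def2-TZVP, which on the same geometries gives +4.8 kcal/mol. In electronic energy the step is therefore uphill, not downhill.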